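Let me begin with what the forecaster could see. It had the structures and the bonds that change. It had no number of the calculation. Here is the reaction as drawn: `[nH]1c2nnn[c:7](c2c(C(N)=O)c1)[O-:6].[Br:3][CH2:1]c1ccc(cc1)F>>c1(c2c([nH]c1)nnn[c:7]2[O:6][CH2:1]c1ccc(cc1)F)C(=O)N.[Br-:3]`.

The change drawn is a displacement of halide from an alkyl halide by an aryloxide.

I read the drawing before anything else. The substrate has a five-membered ring fused to a six-membered ring. The six-membered ring holds three nitrogens in a row. The carboxamide group sits on the five-membered ring. The anionic oxygen O6 is bonded to C7. C1 is the methylene carbon of the fluorobenzyl bromide, and it carries Br3. O6-C1 forms and C1-Br3 breaks. That much is plain, so I turn to the forecaster's reasoning.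

The forecaster pictured O6 attacking C1 from the side opposite the bromide. It reasoned that an anion and a neutral polar partner would gain electrostatic attraction. The forecaster judged O6 a poor nucleophile for an oxide. It thought the charge would be spread over the fused rings. The forecaster thought the neighbouring carboxamide group would hold O6 and would have to give part of that up. It concluded that the electronic saddle should lie slightly above the separated species. The forecaster reasoned that joining two molecules into one would add a free-energy cost. The barrier should then be that cost plus the small electronic value.

Then the geometry. The forecaster expected a fairly central transition state with both partial bonds long. C1-Br3 should stretch clearly from its length in the reactant. It expected O6-C1 to be long, since a weak nucleophile should need much of the bromide gone.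

Now I turn to the calculation.

Both energies and geometries rest on OrbMol v2 (a neural network potential).

Counting starts at the separate molecules, with gas-phase free energy (low modes treated after Grimme, 1 atm and 298 K), save where noted.

The height comes first. The climb comes out as a 16.9 kcal/mol barrier. The barrier comes from one initial conformer.

The blind guess of 14.0 kcal/mol for the barrier came out 2.9 kcal/mol too low.

One more energy belongs here, and I note it plainly. The two sides of the drawn equation stand at a reaction energy of 10.8 kcal/mol, between the isolated, relaxed molecules of both sides.

Next I ask how far the bonds have changed. GFN2-xTB supplied both the charges and the Wiberg bond orders.

For the two drawn bonds I read O6-C1 with a bond order of 0.36 at the transition state and C1-Br3 with a bond order of 0.41. The link from O6 into the ring appears as C7-O6 with a bond order of 1.34. The same picture has O6-C1-Br3 at 165° at the saddle.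

Now the lengths, one bond at a time. I take the bond that breaks. The calculation yields a C1-Br3 distance of 1.98 Å in the path's first minimum. Next comes C1-Br3 at 2.59 Å at the transition state.

The guess of 2.40 Å for C1-Br3 proved 0.19 Å too short.

That leaves the bond that forms. Here I read O6-C1 at 1.46 Å at the path's end. Beside it stands O6-C1 at 1.96 Å in the transition state.

The guess of 2.02 Å for O6-C1 lay 0.06 Å too long. The potential imitates ωB97M-V with def2-TZVPD. The uphill reaction energy belongs to the gas phase, where nothing solvates the small halide ion; in a polar solvent such an alkylation as a rule runs downhill.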